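`C[C:4](O)=[O:5].N[C:3](O)=[O:9]`

Two bonds have to be made: C4-O9 forms and O5-C3 forms. The partners are `C[C:4](O)=[O:5]` and `N[C:3](O)=[O:9]`, each with a carbonyl group whose carbon also bears a hydroxyl group; C4 carries a methyl group and C3 an amino group. The carbonyl oxygen of each molecule attaches to the carbonyl carbon of the other. C4-O5 drops to a single bond, and C3-O9 drops to a single bond as well. The product `C[C:4]1(O)[O:9][C:3](N)(O)[O:5]1` holds C4, O9, C3 and O5 in one cycle, and both carbons end with four single bonds. At the saddle point the reacting atoms form a ring of four atoms.

The saddle point and the minima on both sides were optimised once, at B3LYP-D3(BJ)/def2-SVP; every other level enters as a single point on those geometries. How high is the climb at the level of the optimisation? What do the other two levels give for it, and how much does the number move from one level to the next?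

For what comes next, the level is B3LYP-D3(BJ)/def2-SVP in the gas phase and the energies are given in electronic energy, unless something else is named; a barrier is counted from the separated molecules. For the geometry's own level the calculation gives a barrier of 43.4 kcal/mol in electronic energy above the separated molecules at B3LYP-D3(BJ)/def2-SVP in the gas phase. The same functional in its plain form on these geometries yields a barrier of 47.7 kcal/mol in electronic energy above the separated molecules at B3LYP/def2-SVP//B3LYP-D3(BJ)/def2-SVP in the gas phase. The other functional, with its own basis set, yields a barrier of 44.0 kcal/mol in electronic energy above the separated molecules at ωB97M-V/def2-TZVP//B3LYP-D3(BJ)/def2-SVP in the gas phase.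

Now the shifts against the level of the optimisation, in the same order of levels. According to the calculation, going from B3LYP-D3(BJ)/def2-SVP to B3LYP/def2-SVP//B3LYP-D3(BJ)/def2-SVP, in electronic energy in the gas phase, raises the barrier, counted from the separated molecules, by 4.3 kcal/mol. For the remaining level, going from B3LYP-D3(BJ)/def2-SVP to ωB97M-V/def2-TZVP//B3LYP-D3(BJ)/def2-SVP, in electronic energy in the gas phase, moves the barrier, counted from the separated molecules, by 0.6 kcal/mol, which counts as about the same.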